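`O[CH:10]=[O:3].C=[CH:5][NH:8]C`

The two reactants are `O[CH:10]=[O:3]` and `C=C[NH:8][CH3:6]`. In the acid, C10 bears a hydroxyl group, a hydrogen and the doubly bonded oxygen O3. In the amine, N8 bears the hydrogen H8, a vinyl group attached through C5, and a methyl group whose carbon is C6 and one of whose hydrogens is H6. From this pair two channels are told.

Channel 2, `O[CH:10]=[O:3].C=C[NH:8][CH3:6]>>O[CH2:10][OH:3].C=C[N:8]=[CH2:6]`, transfers two hydrogens from the amine to the acid. C10-H8 forms and O3-H6 forms, while H8-N8 breaks and H6-C6 breaks. In the drawn structures C6-N8 rises to a double bond and C10-O3 drops to a single bond. The reacting atoms make a ring of six atoms, and the product side consists of two molecules, `OCO` and `C=CN=C`.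

Channel 1, `O[CH:10]=[O:3].C=[CH:5][NH:8]C>>C=[CH:5][O:3][CH:10](O)[NH:8]C`, moves no hydrogen. N8-C10 forms and C5-O3 forms, N8-C5 breaks, and C10-O3 drops to a single bond. The four atoms C5, N8, C10 and O3 make the ring of the transition state, and the product is the single molecule `C=COC(O)NC`.

From the structures alone, the forecaster reasoned that the four-membered ring of channel 1 would be costly to reach. It thought that the bond from nitrogen to the vinyl carbon would gain from conjugation with the vinyl group, and that no proton transfer would help the new bond to oxygen. For channel 2 the forecaster pictured a comfortable six-membered ring, in which charge should build up strongly nowhere. The forecaster judged that the oxidation of the methyl group and the reduction of the acid would be demanding all the same. The forecaster expected that channel 2 would have the lower barrier, with a clear gap between the two.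

For the saddle points, by bond order is meant the Wiberg bond order in the IAO basis, by charge the IAO charge, at B3LYP-D3(BJ)/def2-SVP on the data set's geometries. In channel 2, on average the four forming and breaking bonds stand at 53% of their change in bond order at the transition state of channel 2, and the transition state of channel 2 is central. The two migrating hydrogens carry a charge of 0.16 e on H8 at the transition state of channel 2 and a charge of 0.24 e on H6. In channel 1, on average the three forming and breaking bonds stand at 61% of their change in bond order at the transition state of channel 1, and the transition state of channel 1 is late. Within the four-membered ring, at the transition state of channel 1, N8-C10 is further along than C5-O3, and at the transition state of channel 1, N8-C5 is less advanced than N8-C10. The calculation gives there a charge of 0.38 e on C10 at the transition state of channel 1 and a charge of -0.53 e on O3. On how evenly the bonds change: the synchronicity at the transition state of channel 1, 0.82, is smaller than that at the transition state of channel 2, 0.96.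

For the energies, the level is B3LYP-D3/TZVP in the gas phase and the energies are given in electronic energy, unless something else is named; a barrier is counted from the separate reactants, each as the data set optimised it on its own. The energies are the RGD1 data set's own, at B3LYP-D3/TZVP; the set assigned each saddle point to its reaction with a trained classifier and reports no path followed from any of them at a DFT level; bond orders and charges are ours, at B3LYP-D3(BJ)/def2-SVP on the data set's geometries. On the two barriers: the blind forecast that channel 2 would have the lower barrier does not hold: the barrier in electronic energy at B3LYP-D3/TZVP in the gas phase (above the separate reactants, each as the data set optimised it on its own) on channel 2, 63.7 kcal/mol, is higher than that on channel 1, 56.1 kcal/mol. On the size of the gap: the blind forecast of 15.0 kcal/mol for the gap by which channel 2 would lie below the other, both barriers taken in electronic energy at B3LYP-D3/TZVP in the gas phase (above the separate reactants, each as the data set optimised it on its own), came out 22.6 kcal/mol too large. The calculation gives the difference directly: the barrier in electronic energy at B3LYP-D3/TZVP in the gas phase (above the separate reactants, each as the data set optimised it on its own) of channel 2 lies 7.6 kcal/mol above that of channel 1. On the two product sides: the reaction energy in electronic energy at B3LYP-D3/TZVP in the gas phase (between the molecules of the two sides, each as the data set optimised it on its own) on channel 2, 20.9 kcal/mol, is higher than that on channel 1, 3.9 kcal/mol. No winner is named among these channels: the data set holds further channels from this reactant that are not told here.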